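Given the structures `n1cc(C2CCN(CC2)C(CCC(F)(F)F)=O)n[c:9](c1)[Cl:4].c1c(F)cc[c:8](c1)[O-:6]>>O=C(CCC(F)(F)F)N1CCC(c2cnc[c:9](n2)[O:6][c:8]2ccc(F)cc2)CC1.[Cl-:4]`, the forecaster judged the ring around C9 to have only moderate activation. The change drawn is an attack by an anionic nucleophile on an aromatic carbon that bears a halogen.

The heteroaromatic ring of the substrate has six atoms, two of them nitrogen. A piperidine ring joins it to an amide side chain that ends in a trifluoromethyl group. C9 bears Cl4, and O6 carries the negative charge of the 4-fluorophenoxide. The bond C9-O6 forms and C9-Cl4 breaks. In the product O6 links C9 to C8, and Cl4 has left as chloride.

The forecaster reasoned that one ring nitrogen beside C9 could take up negative charge directly. It reasoned that the second ring nitrogen would help only by withdrawing electron density through the ring. The forecaster judged the amide and trifluoromethyl groups too remote to matter beyond a small field effect. The forecaster thought the phenoxide a fairly weak nucleophile with a delocalised charge. It assumed that the fluorine would change this little. The forecaster expected attraction between the two partners to be partly given up at the saddle point. It concluded that these points would govern the height of the barrier.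

The forecaster expected the addition to be the costly part. It reasoned that the new carbon-oxygen bond would be well formed at the saddle point. It expected that bond to stay clearly longer than a normal one. The forecaster expected the carbon-chlorine bond to be stretched beyond its normal aryl value. It reasoned that this stretch would come as charge gathered on the ring and chlorine began to depart.

The neural network potential OrbMol v2 supplied both energies and geometries. The scale is gas-phase electronic energy, from the complex of the two partners, where nothing else is named.

The step as a whole has a -26.7 kcal/mol reaction energy between the minima at either end, the products lying together as one complex. For the climb, the calculation arrives at a barrier of 10.1 kcal/mol. The blind forecast of 13.0 kcal/mol for the barrier proved 2.9 kcal/mol too high. The barrier rests on a single starting conformer.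

Bond orders and charges come next: GFN2-xTB supplied charges and Wiberg bond orders. The saddle point shows a C9-O6 bond order of 0.46 at the saddle point, a C9-Cl4 bond order of 0.88 and a C8-O6 bond order of 1.20. On the side of charge, the substrate has taken up charge at the saddle point, and the 4-fluorophenoxide has given up charge at the saddle point.

For the bond between C9 and the phenoxide oxygen, the optimised structures give C9-O6 at 1.36 Å at the product end and C9-O6 measuring 1.80 Å at the saddle. The forecast of 1.87 Å for C9-O6 lay 0.07 Å too long. For the bond to chlorine, the computed geometries have C9-Cl4 measuring 1.74 Å in the path's first minimum and C9-Cl4 measuring 1.80 Å at the transition state. The guess of 2.08 Å for C9-Cl4 was 0.28 Å too long. The potential approximates ωB97M-V with def2-TZVPD. A fit to DFT on similar steps lowered the energy of the saddle point by three tenths of a kcal/mol.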